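I start with the drawing. The 4-nitrophenyl member is `O=[N+]([O-])c1ccc([C:5]2=[CH:9][CH:1]=[CH:4][CH2:2][S:8]2)cc1>>O=[N+]([O-])c1ccc([C:5](/[CH:9]=[CH:1]\[CH:4]=[CH2:2])=[S:8])cc1`. The methoxycarbonyl member starts from `COC(=O)[C:5]1=[CH:9][CH:1]=[CH:4][CH2:2][S:8]1`. Each ring has six atoms. The two differ in the group on C5 and in nothing else.

Now the reacting atoms. S8-C2 breaks. S8-C5 rises to a double bond. C9-C5 drops to a single bond. C1-C9 and C2-C4 rise to double bonds, and C4-C1 drops to a single bond. The group therefore sits on an atom that neither gains nor loses a bond, right next to S8.

What would the swap on C5 do? The forecaster mistakenly reasoned that the sulfur lone pair would push electron density through the C9-C5 double bond into the group on C5; in fact that push goes toward C9, and the group is only cross-conjugated with the sulfur. From that mistaken premise it reasoned that the ester group would take this push directly and would hold the closed ring better than the aryl group. The forecaster expected that supposed donation to be lost on opening. It reasoned that an aryl ring would share pi density with the thiocarbonyl carbon. The forecaster thought an ester beside that carbon would gain little as a second acceptor. The forecaster concluded that the ester member should have the higher barrier. The forecaster reasoned that the reacting bond would be the same in both members and that the electronic effects would act one atom removed, and it guessed a gap from that.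

Read every energy as electronic energy at ωB97M-V/def2-TZVP on geometries from B3LYP-D3(BJ)/def2-SVP in the gas phase unless the sentence names something else, and every barrier as measured from the reactant at its lowest located minimum. The blind forecast that the 4-nitrophenyl member would have the lower barrier holds: the barrier in electronic energy above the reactant at its lowest located minimum at ωB97M-V/def2-TZVP//B3LYP-D3(BJ)/def2-SVP in the gas phase for the methoxycarbonyl member, 35.8 kcal/mol, is higher than that for the 4-nitrophenyl member, 33.0 kcal/mol. On the size of the gap, the blind forecast of 2.0 kcal/mol for the gap by which the 4-nitrophenyl member would lie below the other, both barriers taken in electronic energy above the reactant at its lowest located minimum at ωB97M-V/def2-TZVP//B3LYP-D3(BJ)/def2-SVP in the gas phase, came out 0.8 kcal/mol too small, which counts as a hit. I fix the effect of the group on C5: the barrier in electronic energy above the reactant at its lowest located minimum at ωB97M-V/def2-TZVP//B3LYP-D3(BJ)/def2-SVP in the gas phase of the 4-nitrophenyl member lies 2.8 kcal/mol below that of the methoxycarbonyl member.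

Now I look at each transition state. By bond order is meant the Wiberg bond order in the IAO basis, by charge the IAO charge, at B3LYP-D3(BJ)/def2-SVP. I take the breaking bond atom by atom. S8 is the atom bonded to C5, and I ask about it now. At S8, the charge on S8 at the transition state of the 4-nitrophenyl member, -0.04 e, is more negative than that at the transition state of the methoxycarbonyl member, -0.01 e. Then I go to the other end of the bond. At C2, the charge on C2 at the transition state of the methoxycarbonyl member, -0.21 e, and that at the transition state of the 4-nitrophenyl member, -0.20 e, are about the same.

Where on the path does the saddle point stand? The transition state is late in both members.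

Where does the step end? The reaction energy in electronic energy between the reactant and the product, each at its lowest located minimum at ωB97M-V/def2-TZVP//B3LYP-D3(BJ)/def2-SVP in the gas phase for the methoxycarbonyl member, 25.3 kcal/mol, is higher than that for the 4-nitrophenyl member, 19.5 kcal/mol.

I read the two barriers once more, from the geometry calculation. The barrier in electronic energy above the reactant at its lowest located minimum at B3LYP-D3(BJ)/def2-SVP in the gas phase for the methoxycarbonyl member, 28.5 kcal/mol, is higher than that for the 4-nitrophenyl member, 25.9 kcal/mol.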